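The forecaster thought at once of a square: four atoms trading partners in one motion. Drawn out, the reaction is `C[NH:7]O.[H]/N=[C:5](\N)[C:6]#N>>C[N:7](O)[C:6]#N.[H]/N=[CH:5]\N`. The cyano group leaves the amidine carbon for the hydroxylamine nitrogen, and a hydrogen goes the opposite way. N7-C6 forms and H7-C5 forms, while N7-H7 breaks and C5-C6 breaks. For the names used from here on, partner A is `C[NH:7]O`, which bears H7 and N7, and partner B is `[H]/N=[C:5](\N)[C:6]#N`, which bears C5 and C6.

The forecaster reasoned that a ring this small gives poor overlap, so the exchange should be costly. It expected the hydroxyl group on N7 to help the nitrogen attack the cyano carbon. The forecaster argued that the two nitrogens on C5 would steady that carbon while it picks up the hydrogen. It thought the hydrogen shift itself should supply a good part of the cost, because nitrogen and carbon would differ little in acidity. From this the forecaster pictured the new bond to nitrogen as advanced though still stretched, and it pictured the bond from nitrogen to hydrogen as stretched as well. With forming and breaking bonds evenly developed, the transition state should be central.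

Now to what the optimised saddle point looks like. The reacting atoms form a ring of four atoms there. The bond to the cyano carbon comes up for inspection at once, and the structure has an N7-C6 distance of 1.45 Å at the transition state, against an N7-C6 distance of 1.34 Å at the product end of the path. The blind forecast of 1.95 Å for N7-C6 at the transition state is 0.50 Å longer than the calculated value. The hydrogen is the next thing to look at. It starts with an N7-H7 distance of 1.02 Å at the reactant end of the path, and the saddle point shows an N7-H7 distance of 1.21 Å at the transition state. On that stretch, the forecast of 1.32 Å for N7-H7 is 0.11 Å longer than the calculated value and counts as a hit. The remaining two sides of the ring are an H7-C5 distance of 1.58 Å and a C5-C6 distance of 2.12 Å.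

How far has each bond come? A word on the measure: bond orders are Wiberg bond orders in the IAO basis, at B3LYP-D3(BJ)/def2-SVP. By that measure N7-C6 has covered 79% of the way to its product bond order at the transition state, and C5-C6 has covered 71% of the way to its product bond order. For the hydrogen, N7-H7 has covered 43% of the way to its product bond order, while H7-C5 has covered 30% of the way to its product bond order. Over the whole ring, the four forming and breaking bonds have made 56% of their change in bond order on average. As to where the saddle point sits, the blind forecast that the transition state would be central holds: this is a central transition state.

What does the square cost? The convention comes before any energy: barriers are counted from the complex of the two partners; unless something else is named they are given in electronic energy, in the gas phase, at ωB97M-V/def2-TZVP//B3LYP-D3(BJ)/def2-SVP. Splitting the cost between the two molecules is instructive, and the 28.3 kcal/mol of electronic energy to distort partner A, the 72.5 kcal/mol of electronic energy to distort partner B and the electronic interaction energy of -30.4 kcal/mol between them add up to the barrier of 70.4 kcal/mol in electronic energy above the separated molecules at B3LYP-D3(BJ)/def2-SVP in the gas phase. The reaction itself comes with a 10.3 kcal/mol reaction energy in electronic energy between the minima at the two ends of the path at ωB97M-V/def2-TZVP//B3LYP-D3(BJ)/def2-SVP in the gas phase. The climb out of the complex comes out as an 88.6 kcal/mol barrier in electronic energy above the complex of the two partners at ωB97M-V/def2-TZVP//B3LYP-D3(BJ)/def2-SVP in the gas phase. The blind forecast of 40.0 kcal/mol for the barrier in electronic energy above the complex of the two partners at ωB97M-V/def2-TZVP//B3LYP-D3(BJ)/def2-SVP in the gas phase lies 48.6 kcal/mol under the calculated value.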